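`CC[N:7]([SiH3:8])[C:6](C)=[O:2]>>CC/[N:7]=[C:6](\C)[O:2][SiH3:8]`

`C[C:6](=[O:2])[N:7](c1ccc(Br)cc1)[SiH3:8]>>C/[C:6]([O:2][SiH3:8])=[N:7]\c1ccc(Br)cc1`

The two reactions drawn here belong to one class: read from left to right, each is a 1,3-shift of a silyl group from nitrogen to oxygen.

The working end is identical in both: an acetyl unit whose carbonyl carbon, C6, carries a methyl group and a double bond to O2, joined by a single bond to the nitrogen N7, with a silyl group attached to that same nitrogen through its silicon, Si8. A synthetic chemist reads each starting material as an amide with silicon on its nitrogen. In the ethyl member and the 4-bromophenyl member alike, Si8-O2 forms and Si8-N7 breaks. In the same step, N7-C6 rises to a double bond and C6-O2 drops to a single bond. The one group that is changed is the third substituent on N7. The ethyl member has an ethyl group there, tied to N7 through its methylene carbon. The 4-bromophenyl member has a benzene ring there, tied to N7 through a ring carbon, with a bromine atom at the ring position opposite that link. Either way, the changed group stands directly on N7, an atom that loses a bond to silicon. Each product is a silyl imidate, with the silyl group on O2, the methyl group on C6 and the changed group still on N7.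

Both kinds of energy are computed on one set of geometries, optimised at B3LYP-D3(BJ)/def2-SVP, with the harmonic frequencies from there; a barrier means, for both members, the height above the reactant at its lowest located minimum; all barriers here come from one level, B3LYP-D3(BJ)/def2-SVP, in the gas phase; a gap is called only where it is larger than 1.0 kcal/mol; for the free energies every molecule counts as an ideal gas at 1 atm and 298.15 K. In electronic energy the calculation gives 13.6 kcal/mol for the ethyl member and 12.2 kcal/mol for the 4-bromophenyl member: the 4-bromophenyl member has the lower barrier, by 1.4 kcal/mol. In free energy one finds a barrier of 12.8 kcal/mol for the ethyl member and of 13.9 kcal/mol for the 4-bromophenyl member: the ethyl member has the lower barrier, by 1.1 kcal/mol. From electronic energy to free energy the ethyl member's barrier moves by -0.8 kcal/mol and the 4-bromophenyl member's by +1.7 kcal/mol: the gap (the 4-bromophenyl member's barrier less the ethyl member's) goes from -1.4 kcal/mol to +1.1 kcal/mol and so moves by 2.5 kcal/mol. With 236 pairs of 163 reactions of this class counted, by size, the median move is 0.6 kcal/mol for a barrier and 0.5 kcal/mol for a gap, and eight gaps of ten move by 1.2 kcal/mol or less; taken over the 158 pairs whose gap is called in electronic energy: the same order in free energy in 127, the other order in 2, too close to call in 29; the class's count takes in this pair too. As for a further pair of this class, the gap in free energy is estimated as the gap in electronic energy, plus or minus 1.2 kcal/mol in eight cases of ten; against a gap's 0.5 kcal/mol, a barrier's own median move is 0.6 kcal/mol: more, but not twice as much; these numbers are on the change of the kind of energy alone, not on how true the harmonic treatment is. This pair's own move of the gap, 2.5 kcal/mol, lies beyond the 1.2 kcal/mol that covers eight cases of ten; the pair's order turns: the 4-bromophenyl member has the lower barrier in electronic energy, the ethyl member in free energy.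

How often such an estimate holds was counted on some computed cases of the class; for further cases it may hold less often.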